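The reactant end of the path holds two molecules, the amine borane `[BH3-:7][NH3+:9]` and the carbonyl partner `COC(=O)CC(C)(C)[CH:8]=[O:4]`. As drawn at this end, N9 carries H9, B7 carries H7, and C8 is joined to O4 by a double bond. B7 and N9 are bonded to each other and bear formal charges, negative on boron and positive on nitrogen. In the other molecule, C8 stands at one end of a short chain. Its neighbour is a carbon bearing two methyl groups, and a methylene group links that carbon to the ester group. The ester group carries no labels and appears unchanged on the right-hand side.

The step as drawn is `[BH3-:7][NH3+:9].COC(=O)CC(C)(C)[CH:8]=[O:4]>>[BH2:7][NH2:9].COC(=O)CC(C)(C)[CH2:8][OH:4]`. The step drawn here, read from left to right, is a transfer of two hydrogens from an amine borane to a carbonyl group.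

Reading the two sides against each other, H9 leaves N9 for O4, and H7 leaves B7 for C8. Two bonds form, H9-O4 and H7-C8, and two break, H9-N9 and B7-H7. C8-O4 drops to a single bond. The right-hand side shows `[BH2:7][NH2:9]`, with no formal charges on B7 and N9, and the alcohol `COC(=O)CC(C)(C)[CH2:8][OH:4]`, in which C8 carries the former H7 and O4 carries the former H9.

Two conventions apply to what comes next. By bond order is meant the Wiberg bond order in the IAO basis. Unless something else is named, an energy here is an electronic energy at B3LYP-D3(BJ)/def2-SVP in the gas phase, and a barrier is counted from the complex of the two partners.

The atoms to watch along the path are H9, passing from N9 to O4, and H7, passing from B7 to C8. At 24% of the stretch of the path in which the bonds change the electronic energy at B3LYP-D3(BJ)/def2-SVP in the gas phase is 4.6 kcal/mol above the complex of the two partners, with H9-O4 at 1.68 Å (bond order 0.10), H7-C8 at 1.72 Å (0.17), H9-N9 at 1.04 Å (0.79), B7-H7 at 1.25 Å (0.78).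

Where does the transition state lie? The transition state comes at 45% of the stretch of the path in which the bonds change. What do H9-O4, H7-C8, H9-N9 and B7-H7 look like at that point? At 45% of the stretch of the path in which the bonds change the electronic energy at B3LYP-D3(BJ)/def2-SVP in the gas phase is 7.4 kcal/mol above the complex of the two partners, with H9-O4 at 1.42 Å (bond order 0.25), H7-C8 at 1.36 Å (0.45), H9-N9 at 1.12 Å (0.64), B7-H7 at 1.38 Å (0.49).

How high is the barrier to this transfer of H9 and H7? The calculation finds a barrier in electronic energy above the complex of the two partners at B3LYP-D3(BJ)/def2-SVP in the gas phase that comes to 7.4 kcal/mol. Beside it stands a barrier in electronic energy above the complex of the two partners at ωB97M-V/def2-TZVP//B3LYP-D3(BJ)/def2-SVP in the gas phase that comes to 11.4 kcal/mol.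

How far have the bonds around H9 and H7 come at the transition state? Judged by how far the bond changes have come at the transition state, 38% on average (under 40% early, over 60% late), the transition state is early; the per cent of the stretch says where it lies on the way, which is another measure. The path has a single stage.

Then the bonds to read are the new ones, H9-O4 and H7-C8, against the old ones, H9-N9 and B7-H7. At 98% of the stretch of the path in which the bonds change the electronic energy at B3LYP-D3(BJ)/def2-SVP in the gas phase is 12.7 kcal/mol below the complex of the two partners, with H9-O4 at 0.98 Å (bond order 0.78), H7-C8 at 1.11 Å (0.89), H9-N9 at 1.82 Å (0.09), B7-H7 at 1.94 Å (0.06).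

At 98% of that stretch the path is not yet at its end: the energy there lies 5.1 kcal/mol above the minimum at the product end of the path. The calculation gives a reaction energy in electronic energy between the minima at the two ends of the path at B3LYP-D3(BJ)/def2-SVP in the gas phase that comes to -17.8 kcal/mol.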